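Which bonds have to be made and broken in `C[Si](C)(C)C[C@H:1](C)[C:4](=O)[N:7]=[N+:3]=[N-:8]>>C[Si](C)(C)C[C@H:1](C)[N:7]=[C:4]=O.[N:3]#[N:8]`? C1-N7 forms, C1-C4 breaks and N7-N3 breaks: one new bond and two lost, all in the same step.

As drawn, from left to right, this step is a Curtius rearrangement.

What is the starting molecule? It is an acyl azide, `C[C@@H:1](C[Si](C)(C)C)[C:4](=O)[N:7]=[N+:3]=[N-:8]`. Its carbonyl carbon, C4, holds a double bond to an oxygen atom and single bonds to C1 and N7. The azide chain runs from N7 through N3 to N8. As drawn, N3 bears a formal positive charge, N8 bears a formal negative charge and N7 bears none.

What stands on the reacting carbon atoms? C1 bears one hydrogen atom, one methyl group and one methylene group, and that methylene group carries a trimethylsilyl group. The silicon atom stands one carbon away from C1 and is bonded to no reacting atom. C4 bears only its oxygen atom beyond C1 and N7. C1 is drawn as a stereocentre on both sides of the arrow, with the same mark and with N7 written in the place of C4.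

What comes out at the far end? Two molecules do: the isocyanate `C[C@@H:1](C[Si](C)(C)C)[N:7]=[C:4]=O` and dinitrogen `[N:3]#[N:8]`. In the isocyanate, N7 is bonded to C1 and to C4, and C4 still holds its oxygen atom. C4-N7 rises to a double bond. N3-N8 is drawn as a double bond in the azide and as a triple bond in dinitrogen. Neither product carries a formal charge.

How do the atoms get from one side to the other? C1 changes its partner from the carbon atom C4 to the nitrogen atom N7, and the hydrogen atom, the methyl group and the methylene group stay on C1 throughout. C4 and N7 remain bonded to each other, while N3 and N8 depart as one molecule.

How far have C1-N7, C1-C4 and N7-N3 come at the saddle point, and where does this step stand among its like?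

Counted from the minimum at the reactant end of the path, the energies are electronic, at B3LYP-D3(BJ)/def2-SVP in the gas phase; how far a bond has come is measured by the share made of its change in Wiberg bond order from end to end of the path. This step's barrier is 34.1 kcal/mol and its reaction energy -46.8 kcal/mol. At the saddle point C1-N7 measures 2.21 Å (bond order 0.14), C1-C4 measures 1.61 Å (bond order 0.75) and N7-N3 measures 1.77 Å (bond order 0.51). The 165 steps of its class, computed alike, have a median of 35% for how far the three forming and breaking bonds have come at the saddle point, and eight of ten lie between 33% and 36%; here it is 33% on the mean: this step lies at the lower edge of that span. Of these steps the half with a reaction energy of -47.7 kcal/mol or under has its saddle points at a median of 35%, the other half at 35%: in this class the two halves do not part clearly; this step is of the less downhill half. Three classes, computed alike and ordered by their median reaction energies, each with that median and, behind it, the median of how far the bonds have come at its saddle points: this step's own class, 165 steps: -47.7 kcal/mol, 35%; 195 steps of the kind a rearrangement of an isocyanide to a nitrile: -19.3 kcal/mol, 61%; 143 steps of the kind a [2+2] cycloreversion of a beta-lactone to a ketene and a carbonyl compound: +25.4 kcal/mol, 62%. On the same geometries the more reliable ωB97M-V/def2-TZVP gives this step a barrier of 26.6 kcal/mol. For steps of this kind ωB97M-V/def2-TZVP puts the reaction energy about 8 kcal/mol lower than B3LYP-D3(BJ)/def2-SVP does, which would make it about -55 kcal/mol for this step. At ωB97M-V/def2-TZVP the median reaction energy for this step's class would be about -56 kcal/mol in place of -47.7 kcal/mol.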